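The bond to be made in `C[C:1]([O:8]/[CH:3]=N\N)=[CH2:6]>>C[C:1](=[O:8])[CH2:6]/[CH:3]=N\N` is C3-C6, which forms. The bond to be broken is C3-O8, which breaks. The steps classed with this one are steps that start from one molecule, taken from a public data set and computed anew; they share one pattern of bonds with it: a carbon-carbon bond forms, a carbon-oxygen bond breaks, a carbon-oxygen single bond becomes a double bond and a carbon-carbon double bond becomes a single bond. The sorting looks at the changing bonds and at which of them share an atom, at nothing beyond in the molecule; the members hold up to 10 non-hydrogen atoms.

What is the starting molecule? It is an open chain in which O8 links two carbons, C1 and C3. C1 carries a methyl group and is double-bonded to C6, a methylene end. C3 carries one hydrogen and is double-bonded to a nitrogen, and that nitrogen bears an amino group.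

What happens at the oxygen? O8 starts with two single bonds, one to C1 and one to C3. C3-O8 breaks, and C1-O8 rises to a double bond.

What happens at the carbons? C1-C6 drops to a single bond, and C6 gains C3 as a neighbour through the new bond C3-C6.

Where do the changing bonds lie? All four are sides of one ring through C1, O8, C3 and C6: at the saddle point the reacting atoms form a ring of four atoms.

What is new in the product? It is a ketone, with O8 as its carbonyl oxygen on C1, and C6 is a methylene link between C1 and C3.

The geometries come from B3LYP-D3(BJ)/def2-SVP; the barriers, electronic energies in the gas phase, count from the minimum at the reactant end of the path. -1.0 kcal/mol: by so much this step's barrier moves from B3LYP/def2-SVP, 60.7 kcal/mol, to B3LYP-D3(BJ)/def2-SVP, 59.7 kcal/mol. Eight of ten of the 82 steps of its class computed alike show a move between -1.8 kcal/mol and -0.1 kcal/mol, with a median of -0.6 kcal/mol: this step lies inside that span. Here the allowance outweighs the class's median move, -0.6 kcal/mol; the barrier at B3LYP-D3(BJ)/def2-SVP of a next step computed alike is estimated by its barrier at B3LYP/def2-SVP with the class's median added, give or take 1.2 kcal/mol: eight of ten or more of the counted steps lay inside. Taken as it is, this step's barrier at B3LYP/def2-SVP misses the one at B3LYP-D3(BJ)/def2-SVP by 1.0 kcal/mol; the class's median added gives a sum of 60.1 kcal/mol, 0.4 kcal/mol away: within the allowance. This step is itself among the 82 steps counted.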